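A student asks: in `C=[C:4]=[C:2](C)C.N=[C:8]=[O:5]>>[H]/N=[C:8]1/[O:5][C:2](C)(C)[C:4]1=C`, what happens to C4-C8, C2-O5, C2-C4 and C8-O5, and how far does the barrier of this step depend on the kind of calculation?

The steps of one class all share one pattern of changing bonds between the same elements; in this step a carbon-carbon bond forms, a carbon-oxygen bond forms, a carbon-carbon double bond becomes a single bond and a carbon-oxygen double bond becomes a single bond; the members are steps that start from two molecules, taken from a public data set and computed anew. In the steps of one class the same bonds change and the same ones share an atom; the members have at most 10 non-hydrogen atoms.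

C4-C8 and C2-O5 are the two bonds to make, and C2-C4 and C8-O5 each drop to a single bond. Now the molecules that carry these atoms. The first, `C=[C:4]=[C:2](C)C`, is an allene: a chain of three carbons joined by two cumulated double bonds. C4 is the centre of that chain, with a double bond to a terminal methylene group on one side and a double bond to C2 on the other. C2 carries two methyl groups. The second molecule, `N=[C:8]=[O:5]`, is isocyanic acid. Its central atom is C8, with a double bond to O5 on one side and a double bond on the other to a nitrogen carrying one hydrogen. What is new in the product is a four-membered ring of one oxygen and three carbons. There, C2 bears O5 and the two methyl groups, C4 bears the exocyclic methylene group, and C8 bears O5 and the exocyclic double bond to nitrogen.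

Counted from the separated molecules: electronic energies, gas phase, geometries from B3LYP-D3(BJ)/def2-SVP throughout. This step's barrier reads 46.3 kcal/mol at B3LYP/def2-SVP and 40.3 kcal/mol at B3LYP-D3(BJ)/def2-SVP, a move by -6.0 kcal/mol. In its class, 193 steps computed alike, the same change comes to -5.7 kcal/mol in the median and to between -7.1 kcal/mol and -4.8 kcal/mol in eight of ten: this step lies inside that span. What to allow for on a next step of this class computed alike: 1.4 kcal/mol around the barrier at B3LYP/def2-SVP with the class's median added, as in eight of ten or more of these steps. This step itself: 46.3 kcal/mol at B3LYP/def2-SVP against 40.3 kcal/mol at B3LYP-D3(BJ)/def2-SVP, 6.0 kcal/mol apart; with the median added 40.6 kcal/mol, 0.3 kcal/mol apart: within the allowance. This step is itself among the 193 steps counted.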